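Start with the groups around the reacting atoms: `FC(C1=NN([C@@H](CC(O)=O)[C@@H]1C)c1ccc(O[C@@H]2CCN(c3[c:2]c(ccc3F)OC[CH:9]=[CH2:1])C[C@H]2C)cc1)(F)F>>c1cc(ccc1O[C@@H]1CCN(c2c(ccc3[c:2]2[C@@H:9](CO3)[CH2:1])F)C[C@H]1C)N1N=C([C@H]([C@@H]1CC(O)=O)C)C(F)(F)F`. C2 is a ring carbon with two ring neighbours, one carrying the piperidine nitrogen and the other the allyloxy oxygen. C9 is the inner carbon of the allyl double bond, and C1 is its methylene end. What has to change? The C9-C2 bond forms, and C1-C9 falls to a single bond. The step is a closure of a five-membered ring by an aryl radical at an allyl group.

What would you expect from the structures alone? The forecaster reasoned that an aryl radical would be very reactive, with its unpaired electron in an in-plane orbital. Turning that radical and a pi bond into a strong carbon-carbon sigma bond should release plenty of energy. The transition state should therefore be early, with a long forming bond and little distortion of the alkene. The short tether through oxygen should hold C9 close to C2. The forecaster judged that freezing the rotations of the allyl chain would add an entropy cost to the electronic barrier. The forming bond should be somewhat longer than in typical alkyl radical additions.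

Now look at the transition state. How far apart are the two carbons there? The optimised structure has a C9-C2 distance of 2.28 Å at the transition state. The guess of 2.30 Å for C9-C2 lay 0.02 Å too long. And C1-C9? The calculation finds C1-C9 measuring 1.32 Å at the start of the path, a C1-C9 distance of 1.35 Å in the transition state and a C1-C9 distance of 1.48 Å at the end of the path.

For the energies, here is the setting: gas-phase free energy (low modes after Grimme, 1 atm and 298 K), with barriers measured from the reactant-side minimum. A neural network potential named OrbMol v2 yielded the coordinates and energies. How high is the climb? The calculation gives a barrier that comes to 3.9 kcal/mol. The blind forecast of 6.0 kcal/mol for the barrier came out 2.1 kcal/mol too high. And where does the step finish? Its balance is a reaction energy of -26.2 kcal/mol between the path's two minima. The path was followed from a single starting conformer. The potential stands in for ωB97M-V with def2-TZVPD.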